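How far can the median barrier of a class stand in for the barrier of one of its members? The question is put here to a rearrangement of one molecule, `C/[CH:1]=[C:8](/N)[CH2:7][C:3](=O)O>>C[C@H:1]([C:3](=O)O)[C:8](N)=[CH2:7]`. The reactant `C/[CH:1]=[C:8](/N)[CH2:7][C:3](=O)O` is an open chain. C8 carries the amino group, is joined to C1 by a double bond, and is joined to the methylene carbon C7 by a single bond. C7 in turn holds C3, the carbon of the carboxylic acid group, and C1 bears a methyl group and one hydrogen. In the product `[CH2:7]=[C:8](N)[C@H:1](C)[C:3](=O)O` the acid group stands on C1. The drawings therefore require four changes. C3-C1 forms. C7-C3 breaks. C7-C8 rises to a double bond, and C8-C1 drops to a single bond. The acid carbon thus moves from one end of the three-carbon unit C7, C8, C1 to the other end, and C7 becomes a terminal methylene end. With C3 counted in, the reacting atoms form a ring of four atoms at the transition state.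

To which set of reactions does this step belong, and over which reactions are that set's numbers counted? What makes these reactions one class: C3-C1 forms, C7-C3 breaks, and C7-C8 and C8-C1 change their bond order; one reactant molecule; the RGD1 data set, computed anew at B3LYP-D3(BJ)/def2-SVP. Nothing else is shared by rule. The numbers of the class are counted over 55 of the reactions of this class from the RGD1 data set that we have computed anew, each with a path of our own that joins its two ends. Before an energy is named, the convention has to be fixed: what follows is electronic energy at ωB97M-V/def2-TZVP on geometries from B3LYP-D3(BJ)/def2-SVP in the gas phase wherever nothing else is named, with each barrier counted from the minimum at the reactant end of the path. On this footing the distribution is centred on a median barrier of the class of 66.0 kcal/mol in electronic energy above the minimum at the reactant end of the path. A second marker of the distribution is a 90th-percentile barrier of the class of 89.3 kcal/mol. The median is a property of the set and is not the barrier of this reaction.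

What does the card say about the present step when the step itself is left out of the count? For the barrier, the class card's estimate of 66.2 kcal/mol for the barrier in electronic energy above the minimum at the reactant end of the path at ωB97M-V/def2-TZVP//B3LYP-D3(BJ)/def2-SVP in the gas phase, made without this reaction, came out 5.0 kcal/mol too high. How reliable is such a procedure across the set? Its record is a mean absolute error of 13.1 kcal/mol for the card's own estimate of the barrier in electronic energy (the median of the other members), each member left out in turn. In addition, for 7% of the members the left-out estimate lies within two kcal/mol of the calculated barrier.

The estimate is a statistic; the reaction's own path supplies the reference. The optimised saddle point corresponds to a 61.2 kcal/mol barrier in electronic energy above the minimum at the reactant end of the path at ωB97M-V/def2-TZVP//B3LYP-D3(BJ)/def2-SVP in the gas phase. The two minima that the path joins are separated by a reaction energy of -0.9 kcal/mol in electronic energy between the minima at the two ends of the path at ωB97M-V/def2-TZVP//B3LYP-D3(BJ)/def2-SVP in the gas phase.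

The same test can be applied to geometry. How long are the forming and the breaking bond at the saddle points of the set? One marker of the forming-bond distribution is a 10th-percentile C3-C1 length of 1.73 Å at the transition states of the class. The breaking bond is marked by a 10th-percentile C7-C3 length of 1.76 Å and a 90th-percentile C7-C3 length of 2.33 Å. For the forming bond of this reaction, the class card's estimate of 1.98 Å for C3-C1 at the transition state, made without this reaction, came out 0.22 Å too long. For the breaking bond, the class card's estimate of 1.96 Å for C7-C3 at the transition state, made without this reaction, came out 0.21 Å too long. In the four-atom ring of this saddle point itself, C3-C1 at the transition state, 1.76 Å, and C7-C3, 1.75 Å, are about the same.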